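The bonds to be made and broken in `C[C:6](=O)[O:8]/[C:3](C)=[CH:5]\[C:4](c1ccc(C#N)cc1)=[O:9]>>C[C:6](=O)[O:9]/[C:4](c1ccc(C#N)cc1)=[CH:5]\[C:3](C)=[O:8]` are two: O9-C6 forms and O8-C6 breaks. The step drawn here, read from left to right, is a 1,5-shift of an acyl group between the two oxygens of an enol ester of a 1,3-dicarbonyl compound.

The reactant `C[C:6](=O)[O:8]/[C:3](C)=[CH:5]\[C:4](=[O:9])c1ccc(C#N)cc1` carries an acetyl group whose carbonyl carbon is C6. C6 bears a methyl group and its own carbonyl oxygen, and its third bond runs through O8 to the enol carbon C3. C3 also carries a methyl group and is double-bonded to C5, a carbon with one hydrogen. O8 and C4 stand cis across that C3-C5 double bond. C5 is joined by a single bond to the ketone carbon C4, which holds O9 as its carbonyl oxygen and bears a phenyl ring with a cyano group para to C4. The chain O8, C3, C5, C4, O9 thus links the two oxygens, and C6 is bonded to one end of it.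

Beyond the two bonds at C6, four further bonds change order along that chain. O9-C4 drops to a single bond, and C5-C3 drops to a single bond. C4-C5 rises to a double bond, and C3-O8 rises to a double bond. The methyl group and the carbonyl oxygen on C6 stay in place on both sides of the arrow, and the methyl group on C3 and the cyano-bearing ring on C4 keep their bonds as drawn.

The product `C[C:3](=[O:8])/[CH:5]=[C:4](\[O:9][C:6](C)=O)c1ccc(C#N)cc1` is again an enol ester, its acetyl group now on O9, with the ring on the enol carbon C4 and a methyl ketone at C3. O9 and C3 stand cis across the new C4-C5 double bond.

Counted from the reactant at its lowest located minimum; in this class one molecule passes through the saddle point; all at B3LYP-D3(BJ)/def2-SVP, geometries and harmonic frequencies too, as an ideal gas at 298.15 K and 1 atm. Added here are the changes in zero-point energy and thermal enthalpy and the entropy term, which is minus the temperature times the change in entropy. In electronic energy 12.1 kcal/mol, in free energy 12.7 kcal/mol: this reaction's correction comes to +0.6 kcal/mol. By itself the entropy term is +1.7 kcal/mol: on one molecule's way to the saddle point, translation and nearly all rotation stay as they were. 213 reactions counted for the class: a median correction of +0.7 kcal/mol, four in five between -0.2 kcal/mol and +1.6 kcal/mol; here it lies inside that range. Among these reactions a correction of +0.7 kcal/mol brought the electronic barrier to the one in free energy, within a margin of 0.9 kcal/mol, in at least four cases in five. 12.1 kcal/mol plus 0.7 kcal/mol makes 12.8 kcal/mol; computed: 12.7 kcal/mol; the gap, 0.1 kcal/mol, lies inside the margin.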